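Shown the step `O=[S@@:7]1[CH2:6][C:5](c2ncco2)=[CH:8][CH2:9][O:1]1>>O=[S:7]=[O:1].c1coc([C:5](=[CH2:6])[CH:8]=[CH2:9])n1`, the forecaster thought the two breaking bonds very different in kind. The step drawn here, read from left to right, is a retro-hetero-Diels-Alder loss of sulfur dioxide from a sultine to a diene.

The drawing holds a ring of six atoms: S7, C6, C5, C8, C9 and O1. C6 is a methylene group between S7 and C5, and C9 is a methylene group between C8 and O1. C5 carries the oxazole ring and is doubly bonded to C8, and S7 carries a second oxygen outside the ring. Read from left to right, C6-S7 and C9-O1 break. C5-C8 drops to a single bond, while C6-C5 and C8-C9 rise to double bonds and O1-S7 rises to a double bond. S7 therefore leaves with both oxygens as `O=S=O`, and the four chain carbons stay joined in the diene `C=CC(=C)c1ncco1`.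

The forecaster reasoned that C6-S7 would begin long and weak, and that sulfur would shed it readily while gaining double-bond character toward O1. The forecaster judged C9-O1 to be the shorter and stronger bond. The forecaster concluded that C6-S7 would be stretched much further than C9-O1 at the transition state. The forecaster argued that cutting a weak bond should help the barrier, and that a conjugated diene and a very stable small molecule should help it too. From these points the forecaster inferred a figure for the barrier. The forecaster also assigned each breaking bond a length. The forecaster concluded that the transition state should be central, with no strong bias toward reactant or product.

How high, then, is the climb? Energies are given in electronic energy at ωB97X-D/def2-TZVP//B3LYP-D3(BJ)/def2-SVP in the gas phase, unless something else is named, and a barrier is counted from the minimum at the reactant end of the path. This step's numbers are for its exo transition state, which lies above the endo one. The sultine faces a barrier in electronic energy above the minimum at the reactant end of the path at ωB97X-D/def2-TZVP//B3LYP-D3(BJ)/def2-SVP in the gas phase that comes to 23.8 kcal/mol. The blind forecast of 24.0 kcal/mol for the barrier in electronic energy above the minimum at the reactant end of the path at ωB97X-D/def2-TZVP//B3LYP-D3(BJ)/def2-SVP in the gas phase lies 0.2 kcal/mol over the calculated value and counts as a hit. For the step as a whole, the calculation puts a reaction energy of 5.5 kcal/mol in electronic energy between the minima at the two ends of the path at ωB97X-D/def2-TZVP//B3LYP-D3(BJ)/def2-SVP in the gas phase. The saddle point carries a single imaginary frequency of 370i cm-1, and the path runs in one stage.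

Next comes the geometry of the two bonds that break. The carbon-sulfur bond runs from C6-S7 at 1.89 Å at the reactant end of the path to C6-S7 at 2.26 Å at the transition state. The forecast of 2.45 Å for C6-S7 is 0.19 Å longer than the calculated value. The carbon-oxygen bond runs from C9-O1 at 1.44 Å at the reactant end of the path to C9-O1 at 2.02 Å at the transition state. The forecast of 2.05 Å for C9-O1 is 0.03 Å longer than the calculated value and counts as a hit. The forecast that C6-S7 would be stretched much further than C9-O1 does not hold: C9-O1 has lengthened more.

Lengths alone leave open how the electrons have been redistributed at the saddle point. Bond orders are Wiberg bond orders in the IAO basis and charges are IAO charges, at B3LYP-D3(BJ)/def2-SVP. For the two breaking bonds, the bond order of C9-O1 at the transition state, 0.36, is smaller than that of C6-S7, 0.43. Along the carbon chain, the optimised saddle point has a C6-C5 bond order of 1.34 at the transition state, a C8-C9 bond order of 1.45 and a C5-C8 bond order of 1.36. The departing sulfur dioxide unit shows an O1-S7 bond order of 1.13. The ring oxygen can be followed as well: the calculation has O1 with a charge of -0.56 e at the reactant end of the path and O1 with a charge of -0.68 e at the transition state.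

The motion across the saddle point divides as follows: C6-S7 makes up 22% of the stretching of the two breaking bonds in the imaginary mode, and C9-O1 makes up 78% of the stretching of the two breaking bonds in the imaginary mode.

How far has the step come at this point? C6-S7 has made 49% of its change in bond order at the transition state, and C9-O1 has made 61% of its change in bond order. On average the two breaking bonds stand at 55% of their change in bond order. The blind forecast that the transition state would be central holds: this is a central transition state.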